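A: Begin with the drawn reactant, `O=[C:2]1[CH:4]=[CH:8]O[C@H:5]1O`. It is a ring of five atoms. C2 is the carbonyl carbon. C4 and C8 share the double bond, and C8 also carries the ring oxygen. C5 sits between that same oxygen and C2 and bears a hydroxyl group.

B: And the product?

A: `O=[C:2]=[CH:4][C@@H:8]1O[C@H:5]1O`. C5, C8 and the oxygen now make a ring of three atoms, and C2 is the central carbon of a ketene hanging from C8 through C4. In the labelled form the step is `O=[C:2]1[CH:4]=[CH:8]O[C@H:5]1O>>O=[C:2]=[CH:4][C@@H:8]1O[C@H:5]1O`.

B: Name the bonds, then.

A: C5-C2 breaks. C5-C8 forms. C2-C4 rises to a double bond. C8-C4 drops to a single bond.

B: What would one expect from the structures alone?

A: The forecaster reasoned that a stretching C5-C2 bond would leave positive charge on C5, which the two oxygens on that carbon should steady. It thought that the negative charge left at C2 would spread over the carbonyl oxygen and the neighbouring double bond. The forecaster concluded that C5-C2 would therefore go ahead of C5-C8, with the closure expected only afterwards.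

B: One sweep or not?

A: The forecaster pictured a flat, charge-separated region behind the saddle point, so it expected two stages through one transition state. It judged the product to be disfavoured, so the transition state should sit late. The forecaster argued that cutting a ring bond between carbons would be costly even with both ends steadied, and its barrier was guessed on that reasoning.

B: Conventions, ahead of any value.

A: For the energies, barriers are counted from the minimum at the reactant end of the path; unless something else is named they are given in electronic energy, in the gas phase, at B3LYP-D3(BJ)/def2-SVP. For the bonds, by bond order is meant the Wiberg bond order in the IAO basis.

B: Where do C5, C2 and C8 stand near the start of the stretch?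

A: 4% into the stretch of the path in which the bonds change, the electronic energy at B3LYP-D3(BJ)/def2-SVP in the gas phase stands at 23.2 kcal/mol above the minimum at the reactant end of the path; C5-C8 is 2.18 Å long (bond order 0.01), C5-C2 is 1.78 Å long (0.79).

B: Next, look at the top of the profile, where the reacting atoms form a ring of four atoms.

A: 60% into that stretch the energy stands at 83.8 kcal/mol; C5-C8 is 1.84 Å long (bond order 0.48), C5-C2 is 2.15 Å long (0.30).

B: So the height of the step is fixed there?

A: The optimised path has a barrier of 83.8 kcal/mol in electronic energy above the minimum at the reactant end of the path at B3LYP-D3(BJ)/def2-SVP in the gas phase. A single-point refinement on the same geometries yields a barrier of 83.8 kcal/mol in electronic energy above the minimum at the reactant end of the path at ωB97M-V/def2-TZVP//B3LYP-D3(BJ)/def2-SVP in the gas phase.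

B: Set that beside the figure from the structures.

A: The blind forecast of 44.0 kcal/mol for the barrier in electronic energy above the minimum at the reactant end of the path at B3LYP-D3(BJ)/def2-SVP in the gas phase lies 39.8 kcal/mol under the calculated value.

B: What about the place of the saddle point?

A: On that, the blind forecast that the transition state would be late does not hold: judged by how far the bond changes have come, the transition state is central.

B: How many stages does the path have?

A: The forecast that the path would run in two stages does not hold: the path has a single stage.

B: That leaves the sequence of the two bonds at C5.

A: As to the sequence, the forecast that C5-C2 would change before C5-C8 along the path has the numbers leaning in its favour: they put C5-C2 ahead, though not by enough on every measure for a firm call.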